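How high is the barrier for this step, `COC(=O)O[C:6]1=[C:1](C)[CH2:4][S@@:8](=O)[O:2][CH2:9]1>>COC(=O)O[C:6]([C:1](C)=[CH2:4])=[CH2:9].O=[S:8]=[O:2]`, and what does its transition state look like?

The forecaster's first thought was that this ring should be weakly bound. It reasoned that the carbon-sulfur bond should be long and polarizable, and it expected the sulfur-oxygen bond to strengthen on release.

Let us hold that thought for a moment and read the drawing slowly, atom by atom. The ring has six atoms: C6, C1, C4, S8, O2 and C9, in that order. C1 and C6 share the double bond of the ring. C1 carries a methyl group, C6 carries the oxygen of the carbonate group, and S8 carries one oxygen outside the ring. Two bonds break, C4-S8 and C9-O2. On the product side C4-C1 and C6-C9 are double bonds, C1-C6 is a single bond, and O2-S8 is a double bond in the sulfur dioxide that leaves.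

The step drawn here, read from left to right, is a retro-hetero-Diels-Alder loss of sulfur dioxide from a sultine to a diene.

With the drawing in hand, take the height of the barrier. The forecaster reasoned that the carbonate oxygen on C6 would act as a pi donor and stabilize the new double bond at C6-C9. It expected that donor to raise the electron density of the forming diene and lower the barrier. The forecaster thought the methyl group on C1 would stabilize the double bond at C4-C1 in a similar way. The forecaster concluded that these effects should keep the barrier down.

Turn now to the two breaking bonds. The forecaster judged the carbon-sulfur bond to be the weaker and longer one in the reactant. It expected C4-S8 to be stretched the farther of the two at the transition state, and it expected C9-O2 to lag. The forecaster pictured both bonds as partly broken there, so it concluded that the transition state should be central.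

Now to the calculation, one question at a time. Here the level is ωB97M-V/def2-TZVP//B3LYP-D3(BJ)/def2-SVP in the gas phase, energies are told in electronic energy and a barrier is measured from the reactant at its lowest located minimum, save where something else is named.

Your first question was the height. Carrying the ring up to the saddle point costs a barrier of 24.4 kcal/mol above the reactant at its lowest located minimum, in electronic energy at ωB97M-V/def2-TZVP//B3LYP-D3(BJ)/def2-SVP in the gas phase. The blind forecast of 22.0 kcal/mol for the barrier in electronic energy above the reactant at its lowest located minimum at ωB97M-V/def2-TZVP//B3LYP-D3(BJ)/def2-SVP in the gas phase was 2.4 kcal/mol too low. The finished step, in turn, carries a reaction energy that comes to 10.3 kcal/mol between the separate, relaxed molecules of the two sides, in electronic energy at ωB97M-V/def2-TZVP//B3LYP-D3(BJ)/def2-SVP in the gas phase.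

Now the ring bonds, one at a time, and take the carbon-sulfur bond to begin with. The optimised ring has a C4-S8 distance of 1.85 Å at the reactant end of the path, and the saddle point has a C4-S8 distance of 2.22 Å at the transition state. The forecast of 2.45 Å for C4-S8 was 0.23 Å too long. The carbon-oxygen bond gets the same treatment. Here the path runs from a C9-O2 distance of 1.42 Å at the reactant end of the path to a C9-O2 distance of 2.00 Å at the transition state. The forecast of 2.05 Å for C9-O2 was 0.05 Å too long, which counts as a hit.

That leaves your second question, the look of the transition state, and for it we need a second way of reading the bonds. Bond orders are Wiberg bond orders in the IAO basis and charges are IAO charges, at B3LYP-D3(BJ)/def2-SVP.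

Begin with the charges on the atoms of the leaving molecule. The ring oxygen goes from -0.56 e on O2 at the reactant end of the path to -0.70 e on O2 at the transition state. The sulfur beside it goes from 1.25 e on S8 at the reactant end of the path to 1.27 e on S8 at the transition state.

Next come the bonds themselves. The two that break show C4-S8 with a bond order of 0.44 and C9-O2 with a bond order of 0.37. The carbon frame shows C4-C1 with a bond order of 1.33 and C6-C9 with a bond order of 1.41, next to C1-C6 with a bond order of 1.36. In the leaving molecule stands O2-S8 with a bond order of 1.11. As a share of the whole road, C4-S8 has covered 51% of the way to its product bond order, and C9-O2 has covered 62% of the way to its product bond order. The blind forecast that C9-O2 would lag behind C4-S8 does not hold: C9-O2 is the farther along of the two. On average the two breaking bonds stand at 56% of their change in bond order, with a synchronicity of 0.91 at the transition state. The blind forecast that the transition state would be central holds: this is a central transition state.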